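`O=[C:1]1[CH:7]=[C:5](Cl)[C@@H:4]1Cl`

The reactant is a ring of four carbon atoms that carries a carbonyl oxygen and two chlorines. The carbonyl oxygen sits on C1, one chlorine sits on C5, and the other sits on C4, a stereocentre that also bears a hydrogen. C7 bears one hydrogen and lies between C1 and C5, joined to C5 by the ring double bond. C1 and C4 are neighbours in the ring, so the carbonyl carbon is bonded directly to the carbon with the chlorine and the hydrogen. The step as drawn is `O=[C:1]1[CH:7]=[C:5](Cl)[C@@H:4]1Cl>>O=[C:1]=[CH:7]/[C:5](Cl)=[CH:4]\Cl`. The step drawn here, read from left to right, is an electrocyclic ring opening of a cyclobutenone to a vinylketene.

Comparing the two sides shows what must change. C1-C4 breaks. C1-C7 rises to a double bond, C5-C4 rises to a double bond, and C7-C5 drops to a single bond. On the right, C1 is doubly bonded to both the oxygen and C7, while C5 keeps its chlorine and C4 keeps its chlorine and its hydrogen. In the product as drawn, the chlorine on C4 stands cis to C7 across C5-C4.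

From these structures one would expect a single transition state. The forecaster reasoned that bond breaking and the conrotatory twisting of the termini would pass through that one transition state, so the path should run in one stage. The forecaster expected the loss of the four-membered ring and the gain of the ketene to leave the two ends roughly level in energy, so the transition state should sit central. The forecaster argued that the lone-pair chlorine on C4 should rotate outward since inward rotation would push its lone pair against the developing pi system. The forecaster reasoned that the inward sense of the drawn product should raise the barrier. It thought the chlorine on C5 would have a smaller effect. It concluded that the barrier should stand above that of unsubstituted cyclobutenone.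

From here on the reaction is followed along its computed path. The level is B3LYP-D3(BJ)/def2-SVP in the gas phase and the energies are given in electronic energy, unless something else is named; a barrier is counted from the minimum at the reactant end of the path. The bond orders are of Wiberg's kind, in the IAO basis and the charges are IAO charges.

The bond to watch is C1-C4, the link between the carbonyl carbon and the carbon bearing the chlorine and the hydrogen. On the climb, at 25% of the stretch of the path in which the bonds change the electronic energy at B3LYP-D3(BJ)/def2-SVP in the gas phase is 20.8 kcal/mol above the minimum at the reactant end of the path, with C1-C4 at 1.87 Å (bond order 0.68).

Where along the path does the top of the climb stand, and how high is it? The transition state comes at 56% of the stretch of the path in which the bonds change. The calculation finds a barrier in electronic energy above the minimum at the reactant end of the path at B3LYP-D3(BJ)/def2-SVP in the gas phase that comes to 29.1 kcal/mol. Right beside it stands a barrier in electronic energy above the minimum at the reactant end of the path at ωB97M-V/def2-TZVP//B3LYP-D3(BJ)/def2-SVP in the gas phase that comes to 32.5 kcal/mol. On barrier height, the blind forecast of 32.0 kcal/mol for the barrier in electronic energy above the minimum at the reactant end of the path at B3LYP-D3(BJ)/def2-SVP in the gas phase came out 2.9 kcal/mol too high.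

How far has the breaking bond come around this region of the path? C1-C4 reaches half of its change at 47% of the stretch of the path in which the bonds change. As for the place of the saddle point, the blind forecast that the transition state would be central does not hold: judged by how far the bond changes have come, the transition state is late. The shape of the path is the remaining matter. The forecast that the path would run in one stage holds: along the path the bonds change in one stage.

Further along the path, the same bond is again the thing to look at.

At 94% of the stretch of the path in which the bonds change the electronic energy at B3LYP-D3(BJ)/def2-SVP in the gas phase is 19.6 kcal/mol above the minimum at the reactant end of the path, with C1-C4 at 2.49 Å (bond order 0.12). At 94% of that stretch the path is not yet at its end: the energy there lies 24.2 kcal/mol above the minimum at the product end of the path. The calculation gives a reaction energy of -4.6 kcal/mol in electronic energy between the minima at the two ends of the path at B3LYP-D3(BJ)/def2-SVP in the gas phase.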